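Faced with `c1ccc([CH:8]=[N+:1]=[N-:6])cc1.CCOC[C:9]#[CH:5]>>CCOC[C:9]1=[CH:5][C@H:8](c2ccccc2)[N:1]=[N:6]1`, the forecaster thought of C8 as the nucleophilic end of the dipole and of N6 as the electrophilic end. As drawn, from left to right, this step is a 1,3-dipolar cycloaddition of a diazo compound to an alkyne. Partner A is `[N-:6]=[N+:1]=[CH:8]c1ccccc1`, which bears N1, N6 and C8, and partner B is `[CH:5]#[C:9]COCC`, which bears C5 and C9.

Read the drawing with me before anything else. C8 carries the phenyl group and one hydrogen, C5 is the end of the triple bond that carries a hydrogen, and C9 carries the ethoxymethyl group. Two bonds form, C8-C5 and N6-C9, and a ring of five atoms closes. You can also see that C8-N1 drops to a single bond and C5-C9 drops to a double bond.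

So what would somebody with only these structures make of the barrier? The forecaster thought the phenyl group on C8 would raise it somewhat by conjugation with the dipole. The forecaster judged the triple bond a mediocre partner for the dipole, since the ether oxygen near C9 should pull only weakly. From that reasoning the forecaster inferred a definite figure for the climb above the complex of the two partners.

And the lengths at the saddle point, what should they do? The forecaster reasoned that C8-C5 would be the shorter of the two forming bonds. The forecaster expected N6-C9 to stay the longer one, because N6 should be the weaker bond former and C9 the harder carbon to reach. What should the transition state look like? The forecaster reasoned that the step would release energy and that both forming bonds would still be long, so the transition state should lie early on the path.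

Now turn to the calculation, and take the energies to begin with. Unless something else is named, barriers are counted from the complex of the two partners and given in electronic energy, in the gas phase, at ωB97M-V/def2-TZVP//B3LYP-D3(BJ)/def2-SVP. The path has a single stage. How high is the climb, then? In the calculation, on the geometries optimised at B3LYP-D3(BJ)/def2-SVP, the saddle point's and those of the minima on both sides, the barrier in electronic energy above the complex of the two partners in the gas phase comes to 17.6 kcal/mol at B3LYP-D3(BJ)/def2-SVP, 18.2 kcal/mol at B3LYP-D3(BJ)/def2-TZVP, 20.9 kcal/mol at M06-2X/def2-TZVP, 21.3 kcal/mol at ωB97X-D/def2-TZVP and 19.3 kcal/mol at ωB97M-V/def2-TZVP. The blind forecast of 15.0 kcal/mol for the barrier in electronic energy above the complex of the two partners at ωB97M-V/def2-TZVP//B3LYP-D3(BJ)/def2-SVP in the gas phase came out 4.3 kcal/mol too low. Past the saddle point comes a reaction energy of -49.4 kcal/mol at ωB97M-V/def2-TZVP//B3LYP-D3(BJ)/def2-SVP in the gas phase, in electronic energy, between the minima at the two ends of the path.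

Where does the climb go? Look at what each partner pays. The electronic distortion energy of partner B at B3LYP-D3(BJ)/def2-SVP in the gas phase, 9.0 kcal/mol, is smaller than that of partner A, 17.5 kcal/mol. Set against that distortion, the calculation has an electronic interaction energy of -14.3 kcal/mol between the two distorted partners at the transition state at B3LYP-D3(BJ)/def2-SVP in the gas phase. How do the orbitals of the partners line up? The gap from the HOMO of partner A to the LUMO of partner B at B3LYP-D3(BJ)/def2-SVP, 6.2 eV, is larger than the gap from the HOMO of partner B to the LUMO of partner A at B3LYP-D3(BJ)/def2-SVP, 5.6 eV.

Now step up to the saddle point itself, and fix the terms you will need. The charges are IAO charges and the bond orders are of Wiberg's kind, in the IAO basis, at B3LYP-D3(BJ)/def2-SVP. Charge has moved between the partners by this point: partner A has given up 0.09 e of charge at the transition state, and partner B has taken up 0.09 e of charge at the transition state.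

Then the forming bonds, one at a time. The optimised structure has C8-C5 measuring 2.21 Å at the transition state. The forecast of 2.22 Å for C8-C5 came out 0.01 Å too long, which counts as a hit. At the nitrogen end, the saddle point shows N6-C9 measuring 2.32 Å. The forecast of 2.52 Å for N6-C9 came out 0.20 Å too long. For comparison, the product has C8-C5 measuring 1.50 Å at the product end of the path and N6-C9 measuring 1.44 Å.

What about the bonds that the partners brought with them? They stand at C8-N1 with a bond order of 1.26 at the transition state, C5-C9 with a bond order of 2.55 and N6-N1 with a bond order of 2.28. And how far have the forming bonds come? The bond order of C8-C5 at the transition state, 0.31, is larger than that of N6-C9, 0.25. C8-C5 has covered 30% of the way to its product bond order at the transition state, and N6-C9 has covered 23% of the way to its product bond order. On average the two forming bonds stand at 27% of their change in bond order. The blind forecast that the transition state would be early holds: the transition state is early.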